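Which of the three bonds in play moves first as a chlorine crosses from boron to carbon? I start from the drawing: `Clc1ccccc1C[C:1]#[CH:7].Cl[B:8](Cl)[Cl:2]>>Clc1ccccc1C/[C:1](=[CH:7]/[Cl:2])[B:8](Cl)Cl`. The step drawn here, read from left to right, is a haloboration of an alkyne, boron and the halogen adding to one side over four centres. Partner A is `[CH:7]#[C:1]Cc1ccccc1Cl`, which bears C1 and C7, and partner B is `Cl[B:8](Cl)[Cl:2]`, which bears Cl2 and B8.

I read the structures atom by atom. C1 and C7 share the triple bond. C7 carries a hydrogen. C1 carries a methylene group, and that group links to a benzene ring with a chlorine on the neighbouring ring carbon. B8 carries three chlorines, and Cl2 is the one that travels. Two bonds form and one breaks: C1-B8 is a new bond, C7-Cl2 is a new bond, and B8-Cl2 is lost. C1-C7 is a triple bond on the left and a double bond on the right. That settles the bookkeeping.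

Now the open points. Does boron reach C1 while Cl2 is still on boron? Does Cl2 reach C7 at the same moment? Which partner gives up charge? I take the transition state next, bond by bond.

By bond order is meant the Wiberg bond order in the IAO basis, by charge the IAO charge, at B3LYP-D3(BJ)/def2-SVP. The optimised structure has lengths of 1.67 Å for C1-B8 and 2.43 Å for C7-Cl2 and 1.94 Å for B8-Cl2 at the transition state. One reference is B8-Cl2 at 1.76 Å at the reactant end of the path. For the new bonds, my references are C1-B8 at 1.56 Å at the product end of the path and C7-Cl2 at 1.74 Å.

Lengths alone leave me short of a measure of progress, so I go to the bond orders. C1-B8 has covered 69% of the way to its product bond order at the transition state. C7-Cl2 has covered 26% of the way to its product bond order, and B8-Cl2 has covered 34% of the way to its product bond order. The three forming and breaking bonds have made 43% of their change in bond order on average, and this is a central transition state.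

Now the sequence over the whole path. Along the path C1-B8 changes before C7-Cl2, and along the path B8-Cl2 lags behind C1-B8. Along the path C7-Cl2 and B8-Cl2 change together. I also need to know whether anything intervenes. Along the path the bonds change in one stage.

Next, the flow of charge. Partner A has given up 0.34 e of charge at the transition state, and partner B has taken up 0.34 e of charge at the transition state. I look at C7, the carbon that receives Cl2, and put a charge of -0.24 e on C7 at the reactant end of the path beside a charge of 0.02 e on C7 at the transition state.

What motion carries the system over the top? The structure has a single imaginary frequency of 210i cm-1. C7-Cl2 makes up 79% of the stretching of the three forming and breaking bonds in the imaginary mode.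

Only now do I turn to energy. The setting, unless another is named: electronic energy, ωB97M-V/def2-TZVP//B3LYP-D3(BJ)/def2-SVP, the gas phase, with a barrier measured from the complex of the two partners. In the calculation the climb comes out as a 20.8 kcal/mol barrier at ωB97M-V/def2-TZVP//B3LYP-D3(BJ)/def2-SVP in the gas phase, in electronic energy, above the complex of the two partners. The step closes with a reaction energy of -12.2 kcal/mol at ωB97M-V/def2-TZVP//B3LYP-D3(BJ)/def2-SVP in the gas phase, in electronic energy, between the minima at the two ends of the path.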